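Take the structures as drawn: `COc1cccc(-n2ccc3c2[n:5]cnc3N/N=C/c2ccncc2)c1.[CH3:9][Br:1]>>c1nccc(c1)/C=N/Nc1c2ccn(c2[n+:5]([CH3:9])cn1)-c1cccc(c1)OC.[Br-:1]`. N5 is a ring nitrogen in the six-membered ring that holds two nitrogens, and it bears no hydrogen and no substituent in the substrate. One neighbour of N5 is a ring carbon with a single hydrogen. Its other neighbour is a fusion carbon, and that carbon is bonded to the nitrogen of the five-membered ring, which carries the methoxyphenyl group. The chain ending in the pyridine ring stands on another carbon of the six-membered ring, one that is not bonded to N5. C9 carries three hydrogens and Br1.

The change drawn is an SN2 attack on an alkyl halide by a pyridine-type nitrogen.

Which bonds change? N5-C9 forms and C9-Br1 breaks, so C9 is the atom shared by both changes. In the product N5 bears a positive charge and the bromine is a bromide anion. The methoxy group and the chain are the same on both sides of the drawing.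

What are the lengths of these two bonds? The reactant side has C9-Br1 of length 1.94 Å at the reactant end of the path, and the product side has N5-C9 of length 1.49 Å at the path's product end. Between these two pictures, the saddle point has 1.94 Å for N5-C9 and 2.51 Å for C9-Br1 in the transition structure.

What do those lengths amount to as bonding? Here Wiberg bond orders and charges are those of GFN2-xTB. The optimised structure shows a bond order of 0.39 for N5-C9 at the saddle, next to a bond order of 0.53 for C9-Br1.

Which partner gives electrons to the other across C9? The substrate has given up charge at the transition state, and the bromomethane has taken up charge at the transition state.

How high is the climb to this saddle point? Coordinates and energies were computed with a neural network potential, OrbMol v2. Here the measure is gas-phase electronic energy, from the separate molecules, except where stated. For the substrate and the bromomethane, the calculation puts the step at a 24.2 kcal/mol barrier. The path started from a single initial conformer. The potential was fitted to ωB97M-V/def2-TZVPD.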